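In the step `c1c2c(C(c3c(ccc([c:5]3)OC[CH:6]=[CH2:1])Br)=O)c(oc2ccc1)CC>>c1cc2OC[C@@H:6]([CH2:1])[c:5]2c(C(c2c3c(oc2CC)cccc3)=O)c1Br`, one bond has to be made, C6-C5, and none has to break outright, while C1-C6 turns into a single bond. The drawing shows a five-membered ring closure by an aryl radical onto an allyl group. In the reactant, C5 is the ring carbon drawn with the unpaired electron. One of its ring neighbours carries the oxygen of the allyl ether, and the other carries the ketone carbonyl. Bromine sits on the next ring carbon beyond the ketone, and the far side of the ketone is a benzofuran with an ethyl group beside its ring oxygen. In the allyl group, C6 is the inner alkene carbon, bonded to the methylene on oxygen, and C1 is the terminal methylene. The drawing pairs C5 with C6 and leaves C1 outside the new ring, where the product bears the unpaired electron. C6 is a stereocentre in the product. Two matters of geometry are open. How far apart are C6 and C5 in the transition structure, and how far has C1-C6 stretched there? The alkene of the reactant appears with C1-C6 measuring 1.32 Å at the reactant end. The two reacting bonds appear with C6-C5 at 2.32 Å at the saddle point, beside a C1-C6 separation of 1.34 Å at the transition state. The closed ring carries a C6-C5 distance of 1.52 Å in the path's last minimum, next to C1-C6 measuring 1.48 Å at the product end of the path. How high is the climb, and where does the step come out in energy? For the energies, the scale is gas-phase electronic energy, from the minimum on the reactant side. The origin of both geometries and energies is a neural network potential named OrbMol v2. The step has a 1.4 kcal/mol barrier. Its balance is a -35.3 kcal/mol reaction energy, from the first minimum to the last. The path started from one starting conformer. The potential imitates ωB97M-V/def2-TZVPD.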